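In the drawn reaction `C[C@]1(c2nc3c(C(N)=O)cccc3[nH]2)CCC[N@+:6]([CH2:8][CH:5]=[CH2:2])([O-:3])CC1>>[CH:5](=[CH2:8])[CH2:2][O:3][N:6]1CCC[C@](c2[nH]c3c(c(ccc3)C(N)=O)n2)(CC1)C`, N6 of the reactant is a ring nitrogen with a formal positive charge. It bears O3, which has a formal negative charge, and the allyl group, whose methylene carbon C8 is attached to N6 and whose double bond joins C5 to the terminal carbon C2. Two ring methylene groups complete the substitution at N6. The ring itself is seven-membered and carries, at a quaternary carbon, a methyl group and a benzimidazole with a primary amide. As drawn, the step is a [2,3]-sigmatropic shift of an N-allyl amine oxide. In the product, O3 is bonded to C2 and to N6, now a neutral amine nitrogen, and the double bond joins C5 to C8. C2-O3 forms and C8-N6 breaks; C5-C8 becomes double and C2-C5 becomes single. How long are the forming and breaking bonds at the saddle point, and how far has each changed there? How high does the barrier lie, and where does the step end? The computed structures have C8-N6 of length 1.52 Å at the path's reactant end and a C2-O3 distance of 1.42 Å at the path's end. The saddle point shows lengths of 1.93 Å for C2-O3 and 1.98 Å for C8-N6 at the transition state. To put a figure on the change in each bond, note that Wiberg bond orders are those of GFN2-xTB. The optimised saddle point shows a bond order of 0.45 for C2-O3 at the saddle and a bond order of 0.37 for C8-N6. Within the allyl unit, the same structure has a bond order of 1.47 for C5-C8 and a bond order of 1.42 for C2-C5. The energy of the step comes next. The geometries and energies come from the neural network potential OrbMol v2. Here, energies are gas-phase electronic energy, counted from the starting minimum, save where noted. The calculation gives this step a barrier of 22.4 kcal/mol. For the step as a whole, it has a reaction energy that comes to -10.4 kcal/mol between the minima at either end. A single initial conformer lies behind the barrier. The potential was fitted to ωB97M-V in def2-TZVPD. To agree with DFT on similar steps, the energy of the saddle point was lowered by three tenths of a kcal/mol.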